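Forecast first, calculation second. The forecaster could see the structures, the list of bonds that change, the level, the medium and the question asked. It could see no length, charge or energy of the calculation.

The drawing it had was `C=[CH:3][CH3:5].O[OH:7]>>[CH4:5].C=[CH:3][O:7]O`. Partner A is `O[OH:7]`, which bears H7 and O7, and partner B is `C=[CH:3][CH3:5]`, which bears C3 and C5. Reading the structures: C5 is a methyl carbon on C3, and C3 carries the double bond to the terminal carbon. O7 carries H7 and is also bonded to the second oxygen. C5-C3 breaks and O7-H7 breaks. C3-O7 is a new bond and C5-H7 is a new bond, so C5 leaves as methane and C3 keeps its double bond. The reacting atoms C3, C5, H7 and O7 form a ring of four atoms at the transition state.

The forecaster reasoned that nothing in the substituents would ease this exchange. It argued that the methyl group would be a poor leaving fragment, with a strong carbon-carbon bond and no polarity to guide the swap. The forecaster judged that the weak oxygen-oxygen bond and the alkene would offer some help, but that neither would compensate for forcing the carbon-carbon bond through a tight ring of partly bonded atoms. It also thought that four-centre transition states of this kind would be orbitally disfavoured. The forecaster guessed a figure for the barrier on those grounds, counted from the weak complex of the two partners.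

For the shape, the forecaster reasoned that the bonds made and the bonds lost would roughly balance. It concluded that the transition state should sit near the middle of the path. The forecaster expected the forming C3-O7 to be still long there, and it guessed a length for it. The forecaster reasoned that the light and mobile hydrogen would leave O7-H7 stretched only moderately, and it guessed a length for that too.

Now the calculation. Energies are given in electronic energy at B3LYP-D3(BJ)/def2-SVP in the gas phase, unless something else is named, and a barrier is counted from the complex of the two partners. As for the course of the reaction, the path runs in one stage. How high is the saddle point? The calculation arrives at a barrier of 92.1 kcal/mol in electronic energy above the separated molecules at B3LYP-D3(BJ)/def2-SVP in the gas phase. Next comes a barrier of 99.2 kcal/mol in electronic energy above the complex of the two partners at B3LYP-D3(BJ)/def2-SVP in the gas phase, and the blind forecast of 92.0 kcal/mol for the barrier in electronic energy above the complex of the two partners at B3LYP-D3(BJ)/def2-SVP in the gas phase lies 7.2 kcal/mol under the calculated value. The depth of the complex is no sharp number here: in a double-zeta basis close partners borrow each other's basis functions, and that lowers both the complex and the transition state by a few kcal/mol against the separated molecules.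

Where does the energy go at the saddle point? Bending the two molecules into the ring is the main item in my notes: the electronic distortion energy of partner B at B3LYP-D3(BJ)/def2-SVP in the gas phase, 59.5 kcal/mol, is larger than that of partner A, 38.3 kcal/mol. Between the two bent molecules stands an electronic interaction energy of -5.7 kcal/mol between the two distorted partners at the transition state at B3LYP-D3(BJ)/def2-SVP in the gas phase.

On to the ring itself, starting with the new carbon-oxygen link. The product has C3-O7 at 1.36 Å at the product end of the path, and the optimised saddle point has C3-O7 at 1.91 Å at the transition state. The forecast of 1.95 Å for C3-O7 is 0.04 Å longer than the calculated value and counts as a hit.

Then the bond that H7 leaves. The computed path starts from O7-H7 at 0.98 Å at the reactant end of the path and arrives at O7-H7 at 1.34 Å at the transition state. The forecast of 1.30 Å for O7-H7 is 0.04 Å shorter than the calculated value and counts as a hit.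

The remaining two bonds, for completeness: the carbon-carbon bond has C5-C3 at 1.50 Å at the reactant end of the path against C5-C3 at 2.04 Å at the transition state, and the new bond to hydrogen has C5-H7 at 1.30 Å against C5-H7 at 1.10 Å at the product end of the path.

How far has each bond come at that point? The charges are IAO charges and the bond orders are of Wiberg's kind, in the IAO basis. In raw numbers, the bond order of C5-H7 at the transition state, 0.42, and that of C3-O7, 0.42, are about the same, and the bond order of O7-H7 at the transition state, 0.27, is smaller than that of C5-C3, 0.41. Charge moves between the molecules as well: partner B has given up 0.07 e of charge at the transition state, and partner A has taken up 0.07 e of charge at the transition state.

On the breaking side, O7-H7 stands at 67% of its change in bond order at the transition state, and C5-C3 stands at 61% of its change in bond order. On the forming side, C5-H7 stands at 44% of its change in bond order, and C3-O7 stands at 39% of its change in bond order. Setting the two sides against each other, O7-H7 is further along than C3-O7 at the transition state, and at the transition state, C5-C3 is further along than C3-O7. Over the whole ring, the four forming and breaking bonds have made 53% of their change in bond order on average at the transition state. The blind forecast that the transition state would be central holds: this is a central transition state.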